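At the reactant end of the path stands `N/[C:2](O)=[C:3](\N)[C:1](=[O:4])[NH2:5]`. The carbonyl carbon C1 carries the oxygen O4 and the amino nitrogen N5, and it is bonded to C3. C3 bears an amino group and is drawn with a double bond to C2, which holds a second amino group and a hydroxyl group. N5 and C2 have no bond between them in this structure.

The product is `N[C:2](O)([C:3](N)=[C:1]=[O:4])[NH2:5]`. Here N5 sits on C2, which now carries two amino groups and the hydroxyl group, and C1 is left with only C3 and O4 as neighbours. So the amino group has moved from one carbon to the other. C2-N5 forms. C1-N5 breaks. C2-C3 drops to a single bond, and C1-C3 rises to a double bond. The atoms C1, C3, C2 and N5 make up a ring of four atoms at the transition state.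

Three things are open. Where do the atoms stand when the bond changes set in, and what is the energy there? How high is the top of the path? Does N5 let go of C1 and take hold of C2 at once, or one after the other?

Two conventions are needed to read what comes. On the energies, barriers are counted from the minimum at the reactant end of the path; unless something else is named they are given in electronic energy, in the gas phase, at B3LYP-D3(BJ)/def2-SVP. On the bonds, the bond orders are of Wiberg's kind, in the IAO basis and the charges are IAO charges.

What is there to look at where the stretch of bond changes opens? The two distances from N5, one to the carbon it leaves and one to the carbon it seeks, tell where the amino group stands. The calculation gives this position: 1% into the stretch of the path in which the bonds change, the electronic energy at B3LYP-D3(BJ)/def2-SVP in the gas phase stands at 39.6 kcal/mol above the minimum at the reactant end of the path; C2-N5 is 2.41 Å long (bond order 0.07), C1-N5 is 1.47 Å long (0.95).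

How high is the top? For the migration of the amino group the calculation gives a 52.0 kcal/mol barrier in electronic energy above the minimum at the reactant end of the path at B3LYP-D3(BJ)/def2-SVP in the gas phase. On the same geometries, the second method gives a 48.4 kcal/mol barrier in electronic energy above the minimum at the reactant end of the path at ωB97M-V/def2-TZVP//B3LYP-D3(BJ)/def2-SVP in the gas phase.

Where on the way does that top lie? According to the calculation, the transition state lies at 37% of the stretch of the path in which the bonds change.

Which of the two bonds to N5 moves ahead of the other? The calculation finds that along the path C2-N5 changes before C1-N5.

What remains is the far end of the stretch. The same two distances from N5 are the thing to watch there, along with the energy of the molecule once the amino group has arrived at its new carbon. At that end, 100% into the stretch of the path in which the bonds change, the electronic energy at B3LYP-D3(BJ)/def2-SVP in the gas phase stands at 41.7 kcal/mol above the minimum at the reactant end of the path; C2-N5 is 1.47 Å long (bond order 0.95), C1-N5 is 2.38 Å long (0.10).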